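`CC(C)(C)[C:4]1=[CH:7][C@@H:11]2[O:5][C:2](=O)[C@@:3]1(C(F)(F)F)[CH:10]=[CH:9]2>>O=[C:2]=[O:5].CC(C)(C)[c:4]1[c:3](C(F)(F)F)[cH:10][cH:9][cH:11][cH:7]1`

`C[C:4]1=[CH:7][C@H:11]2[O:5][C:2](=O)[C@:3]1(C(F)(F)F)[CH:10]=[CH:9]2>>O=[C:2]=[O:5].C[c:4]1[c:3](C(F)(F)F)[cH:10][cH:9][cH:11][cH:7]1`

One class holds both reactions shown: taken from left to right as drawn, either one is a retro-Diels-Alder loss of carbon dioxide from the bicyclic adduct of a 2-pyrone and an alkyne.

Both left-hand sides hold the same bicyclic skeleton: a six-membered carbon ring spanned by a two-atom ester bridge. The bridgeheads are C3, which bears the trifluoromethyl group, and C11; the bridge consists of the carbonyl carbon C2 and the ring oxygen O5. The carbon ring runs through C3, C4, C7, C11, C9 and C10, and its two double bonds are C4-C7 and C10-C9. Both right-hand sides hold carbon dioxide, built from C2, O5 and the carbonyl oxygen, and a benzene ring made of the carbon ring's atoms, with the trifluoromethyl group on C3. Two bonds are gone on the right-hand side: C3-C2 and C11-O5. O5-C2 rises to a double bond. C3-C4, C3-C10, C9-C11 and C11-C7, drawn single on the left-hand side, gain double-bond character in the benzene ring, where C4-C7 and C10-C9 are drawn as benzene bonds. The changed group stands on C4 on both sides: a tert-butyl group in the tert-butyl member, a methyl group in the methyl member. C4 is itself an atom of the ring bonds that change, and it stands next to C3, the atom that loses C3-C2.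

A difference of 1.0 kcal/mol or less is too close to call; above that, the lower reaction energy is the more negative or less positive one; only the level changes; the reaction energies stay electronic and in the gas phase; reactants and products keep the structures optimised at B3LYP-D3(BJ)/def2-SVP, at whichever level their energy is computed; right-hand side less left-hand side, taken between the separate, relaxed molecules of the two sides: that is either member's reaction energy.

Taken at B3LYP-D3(BJ)/def2-SVP, the reaction energy is -46.2 kcal/mol in the tert-butyl member's case and -48.8 kcal/mol in the methyl member's, so that the methyl member lies 2.6 kcal/mol lower.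

The reaction energies at ωB97M-V/def2-TZVP are -42.3 kcal/mol (the tert-butyl member) and -45.2 kcal/mol (the methyl member); the two differ by 2.9 kcal/mol, with the methyl member the lower.

The difference, the methyl member's reaction energy less the tert-butyl member's, is itself a reaction energy: that of a formal exchange, the methyl member's reaction run forwards and the tert-butyl member's run backwards.

From B3LYP-D3(BJ)/def2-SVP to ωB97M-V/def2-TZVP, +3.9 kcal/mol is the shift of the tert-butyl member's reaction energy and +3.6 kcal/mol that of the methyl member's; the difference between the two changes by 0.3 kcal/mol, from -2.6 kcal/mol to -2.9 kcal/mol.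

For this class the count runs over 326 pairs, which draw on 245 reactions: 0.3 kcal/mol is the median size of a difference's change, 3.7 kcal/mol that of a reaction energy's shift; in eight pairs out of ten the change is 0.6 kcal/mol or less; a lower member is named at B3LYP-D3(BJ)/def2-SVP in 247 pairs; at ωB97M-V/def2-TZVP that member stays lower in 227, gives way in none, and the call is too close in 20; this pair was itself counted.

For a pair of the class that was not counted, carry the difference at B3LYP-D3(BJ)/def2-SVP over unchanged; eight times out of ten the difference at ωB97M-V/def2-TZVP lies within 0.6 kcal/mol of that; of the 247 ranked pairs the ranking survives in 227; one reaction energy alone shifts by 3.7 kcal/mol in the median, at least double the 0.3 kcal/mol of a difference; the accuracy of either level is not what these counts test.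

For this pair the rule is off by 0.3 kcal/mol, a miss within the 0.6 kcal/mol that covers eight pairs in ten; and the methyl member keeps the lower reaction energy from B3LYP-D3(BJ)/def2-SVP to ωB97M-V/def2-TZVP.

How often such an estimate holds was counted on some computed cases of the class; for further cases it may hold less often.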